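Both reactants are four-membered rings, and the drawn structures show what sits on each ring atom. In `C[CH:8]1[C:4](=O)[NH:3][CH:9]1N` the carbon C8 carries a methyl group; in `N[CH:9]1[NH:3][C:4](=O)[CH2:8]1` the same carbon carries hydrogen only. C8 is bonded to the carbonyl carbon C4 on one side and to C9 on the other. C9 bears an amino group and is joined to N3. The ring comes apart into two fragments: C9-C8 breaks and N3-C4 breaks. The varied group therefore stands on an atom that gives up a bond, and it ends up on the terminal carbon of `CC=C=O` or `C=C=O`, while the other fragment, `[H]/N=C/N`, is common to both members.

From the structures alone, the forecaster reasoned that a methyl group would stabilise the double-bond character developing beside it. It reasoned further that any partial positive or radical character arising on that carbon would be stabilised too. The forecaster thought that ring opening would relieve unfavourable contacts of the methyl group with its neighbours. The forecaster also assumed that the alkyl-bearing fragment would be the better stabilised product, and that the transition state would feel part of this. The methyl member was therefore expected to have the easier opening, by a small margin.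

For what follows, energies are given in electronic energy at ωB97M-V/def2-TZVP//B3LYP-D3(BJ)/def2-SVP in the gas phase, unless something else is named, and a barrier is counted from the minimum at the reactant end of the path. On the order of the two barriers: the blind forecast that the methyl member would have the lower barrier does not hold: the barrier in electronic energy above the minimum at the reactant end of the path at ωB97M-V/def2-TZVP//B3LYP-D3(BJ)/def2-SVP in the gas phase for the hydrogen member, 50.1 kcal/mol, is lower than that for the methyl member, 52.8 kcal/mol. The calculation gives the difference directly: the barrier in electronic energy above the minimum at the reactant end of the path at ωB97M-V/def2-TZVP//B3LYP-D3(BJ)/def2-SVP in the gas phase of the methyl member lies 2.7 kcal/mol above that of the hydrogen member. On the size of the gap: the blind forecast of 2.0 kcal/mol for the gap by which the methyl member would lie below the other, both barriers taken in electronic energy above the minimum at the reactant end of the path at ωB97M-V/def2-TZVP//B3LYP-D3(BJ)/def2-SVP in the gas phase, came out 4.7 kcal/mol too large.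

The transition states come next, and by bond order is meant the Wiberg bond order in the IAO basis, by charge the IAO charge, at B3LYP-D3(BJ)/def2-SVP. The bond at the substituted carbon is the natural place to start. C9-C8 is further along than N3-C4 at the transition state of the methyl member, and at the transition state of the hydrogen member, N3-C4 is less advanced than C9-C8. According to the calculation, the transition state is late in both members. The charge on the carbon that bears the varied group is where the two members part: the charge on C8 at the transition state of the hydrogen member, -0.51 e, is more negative than that at the transition state of the methyl member, -0.32 e. Its neighbour appears as C4 with a charge of 0.38 e at the transition state of the hydrogen member and as C4 with a charge of 0.36 e at the transition state of the methyl member. Elsewhere, the two members are about the same in the mean share of their change in bond order that the two breaking bonds have made, the charge on N3, the charge on C9 and the synchronicity, all at the transition state. As to where the step ends, the reaction energy in electronic energy between the minima at the two ends of the path at ωB97M-V/def2-TZVP//B3LYP-D3(BJ)/def2-SVP in the gas phase for the methyl member, 24.7 kcal/mol, is higher than that for the hydrogen member, 20.4 kcal/mol. At this level and between these minima, the guess that the alkyl-bearing fragment would be the better stabilised product does not hold. The geometry's own level gives a barrier of 48.1 kcal/mol in electronic energy above the minimum at the reactant end of the path at B3LYP-D3(BJ)/def2-SVP in the gas phase for the methyl member. The counterpart is a barrier of 45.9 kcal/mol in electronic energy above the minimum at the reactant end of the path at B3LYP-D3(BJ)/def2-SVP in the gas phase for the hydrogen member.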